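`[Rh+2:3]<-1<-2<-3<-4([O:1]C(C(C)(C)C)=[O:2])(<-[cH]5[cH]4[cH]1[cH]3[cH-]52)<-[n:6]1c(cc(cc1-c1[cH:4]scc1)-c1ccco1)-c1ccncc1`

Begin with what stays put: the cyclopentadienyl ring stays on Rh3, N6 of the central pyridine stays on Rh3, and the furyl, pyridyl and thienyl groups all stay on that pyridine. Now look at the whole step. `[Rh+2:3]<-1<-2<-3<-4([O:1]C(C(C)(C)C)=[O:2])(<-[cH]5[cH]4[cH]1[cH]3[cH-]52)<-[n:6]1c(cc(cc1-c1[cH:4]scc1)-c1ccco1)-c1ccncc1>>[Rh+2:3]1<-2<-3<-4<-5(<-[cH]6[cH]2[cH-]5[cH]3[cH]64)(<-[O:1]=C([OH:2])C(C)(C)C)<-[n:6]2c(cc(-c3occc3)cc2-c2ccs[c:4]21)-c1ccncc1` Arrows in the drawing mark atoms through which ligands lend electrons to the metal, and arrows from neighbouring carbons stand for one side-on hold. The neural network potential OrbMol v2 provided both energies and geometries. What sits on the metal? The ligands on Rh3 at the start include cyclopentadienyl and pivalate. At the start C4 is within reach of Rh3, a contact that is not drawn. The step is a metalation of an aromatic carbon by rhodium, with the proton passed to a bound carboxylate. In the drawing Rh3-C4 and H4-O2 form while C4-H4 breaks. The pivalate ends as pivalic acid, still on Rh3 through O1, and the thienyl ring ends in a new chelate with the pyridine. The system is a cation with one charge, treated without a counterion. The start is the form with one arm of the carboxylate free, and the cost of reaching it from the chelate is left out.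

The forecaster saw a note on the starting form, the drawing and the kind of step, and no number. It took the metal for a cationic, electron-poor rhodium centre held by the cyclopentadienyl ring and N6, and it reasoned that, with O2 already off the metal and C4 touching Rh3, the cost of preparing the step had been paid, leaving only the hydrogen transfer inside a pre-organised ring. It judged the hydrogen on C4, the carbon beside sulfur, relatively acidic, the new bond from that carbon to the metal strong, and the free O2 of the electron-rich pivalate a good internal base, and therefore it looked for a low saddle. It pictured that saddle as fairly late in bonding between metal and carbon, with C4 already near Rh3 and the hydrogen roughly midway between C4 and O2. For the overall energy, it weighed the new chelate and the strong bond to the aryl carbon against the weaker hold of a neutral acid on the metal and the strain of a chelate fused onto the thiophene. It settled on a mildly downhill step.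

Now turn to the calculation. OrbMol v2 was fitted to ωB97M-V/def2-TZVPD, and a small network taught at that level on like steps corrected the electronic energies. How far is the climb? The zero is the starting form, with gas-phase electronic energy. The path crosses a saddle point 7.2 kcal/mol above the start. One initial conformer stands behind the barrier. On the barrier the forecaster offered 8.0 kcal/mol, which is 0.8 kcal/mol too high. And where does the path end? The end lies 11.2 kcal/mol below the start. The final form then faces a return barrier of 18.4 kcal/mol. On the end minus the start the forecaster said -3.0 kcal/mol, which is 8.2 kcal/mol too high. Electronic energies contain no zero-point energy, and a hydrogen moves in this step.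

What do the atoms do along the path? Rh3-O1 is 2.04 Å in the starting form, 2.07 Å at the top of the barrier and 2.15 Å in the final form. At the top of the barrier the angle O1-Rh3-C4 comes to 95°. The angle N6-Rh3-C4 passes from 79° at the top of the barrier to 78° in the final form. The angle C4-H4-O2 is 175° at the top of the barrier. At the top of the barrier H4-O2 is 1.41 Å, in the final form 0.98 Å. Rh3-C4 goes from 2.43 Å in the starting form to 2.19 Å at the top of the barrier and to 2.01 Å in the final form. The guess of 2.15 Å for Rh3-C4 in the transition structure turned out 0.04 Å too short. C4-H4 is 1.08 Å in the starting form and 1.23 Å at the top of the barrier. The guess for C4-H4 in the transition state, 1.35 Å, ended up 0.12 Å too long.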